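Start with what sits at the reacting atoms in `C[CH:9]=[N+:2]=[N-:8].[CH2:4]=[S:1]>>C[C@@H:9]1[N:2]=[N:8][CH2:4][S:1]1`: you find a methyl group and one hydrogen on C9, two hydrogens on C4, and no substituent on N8 or S1. As drawn, from left to right, this step is a 1,3-dipolar cycloaddition of a diazo compound to a thiocarbonyl group. What are the two molecules on the left? Here `C[CH:9]=[N+:2]=[N-:8]` is diazoethane, with a formal plus charge on N2 and a formal minus charge on N8, and `[CH2:4]=[S:1]` is thioformaldehyde, with C4 doubly bonded to S1. And on the right? The product `C[C@@H:9]1[N:2]=[N:8][CH2:4][S:1]1` is a single five-membered ring of S1, C9, N2, N8 and C4. Which bonds are new? C9-S1 forms, and N8-C4 forms. What is lost? C9-N2 drops to a single bond, and S1-C4 drops to a single bond. The formal charges on N2 and N8 are gone as well. In the product, C9 is a stereocentre, drawn in one configuration. Only the level of the energy changes: the geometries are those of B3LYP-D3(BJ)/def2-SVP; reaction energies are differences between the separate, relaxed molecules of the two sides; the energies are electronic, in the gas phase. At B3LYP/def2-SVP this step's reaction energy is -33.0 kcal/mol; at B3LYP-D3(BJ)/def2-SVP it is -38.4 kcal/mol; the shift is -5.4 kcal/mol. In this class, with 71 steps counted, the median shift is -8.1 kcal/mol, with eight of ten between -9.5 kcal/mol and -6.2 kcal/mol; among those counted, this step lies over that span. For a further step in this class, its reaction energy at B3LYP/def2-SVP less 8.1 kcal/mol stands for the one at B3LYP-D3(BJ)/def2-SVP, give or take 1.9 kcal/mol, that span's farthest reach from its median; the margin tells how well the one level can stand in for the other in this class, not how accurate either is. This step by the rule: -33.0 kcal/mol less 8.1 kcal/mol comes to -41.1 kcal/mol; at B3LYP-D3(BJ)/def2-SVP the calculation gives -38.4 kcal/mol; the difference, 2.7 kcal/mol, is outside the margin.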